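`F[B:2](F)[CH2:4]/[CH:9]=[CH:1]/c1ccco1`

A: Two fluorines sit on boron B2, B2 sits on the methylene carbon C4, and C4 is joined to C9 of the double bond C9-C1. A furan ring sits on C1. The step as drawn is `F[B:2](F)[CH2:4]/[CH:9]=[CH:1]/c1ccco1>>F[B:2](F)[C@H:1](c1ccco1)[CH:9]=[CH2:4]`.

B: Which bonds change?

A: B2-C1 forms and B2-C4 breaks. C9-C1 drops to a single bond and C4-C9 rises to a double bond. On the right, B2 and the furan ring share C1, and C4 is a terminal methylene.

A: The step drawn here, read from left to right, is a 1,3-borotropic shift of an allylboron compound.

B: What would one expect from the structures alone?

A: The forecaster reasoned that the empty orbital on boron would accept electrons from C1 while the old bond to C4 would break in concert. The shift should then run through one cyclic transition state, in a single stage.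

B: And the fluorines on boron?

A: Their lone pairs should partly fill that empty orbital and raise the barrier.

B: What of the furan ring on C1?

A: It should lower the barrier by stabilising positive character in the allyl fragment. The forecaster thought the product would lie above the reactant because the ring would lose its conjugation with the alkene. The forecaster concluded that such a step would push the transition state late.

B: And the two bonds to boron?

A: The forecaster expected B2-C4 to change before B2-C1, as C1 would take on some anionic character before boron arrives.

B: Then let us follow boron along the path. What are the terms?

A: Take the energies this way: unless something else is named, an energy here is an electronic energy at B3LYP-D3(BJ)/def2-SVP in the gas phase, and a barrier is counted from the minimum at the reactant end of the path. For the bonds, charges are IAO charges and bond orders are Wiberg bond orders in the IAO basis.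

B: How do B2-C1 and B2-C4 stand on the way up?

A: At 51% of the stretch of the path in which the bonds change the electronic energy at B3LYP-D3(BJ)/def2-SVP in the gas phase is 33.2 kcal/mol above the minimum at the reactant end of the path, with B2-C1 at 1.87 Å (bond order 0.45), B2-C4 at 1.82 Å (0.56).

B: Where does the transition state lie?

A: The transition state comes at 57% of the stretch of the path in which the bonds change.

B: How high is it?

A: The calculation yields a barrier in electronic energy above the minimum at the reactant end of the path at ωB97M-V/def2-TZVP//B3LYP-D3(BJ)/def2-SVP in the gas phase that comes to 32.7 kcal/mol. Beside it stands a barrier in electronic energy above the minimum at the reactant end of the path at B3LYP-D3(BJ)/def2-SVP in the gas phase that comes to 34.0 kcal/mol. On that height, the blind forecast of 20.0 kcal/mol for the barrier in electronic energy above the minimum at the reactant end of the path at B3LYP-D3(BJ)/def2-SVP in the gas phase came out 14.0 kcal/mol too low.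

B: How far have the two bonds come at that point?

A: The blind forecast that the transition state would be late does not hold: the two forming and breaking bonds have made 55% of their change in bond order at the transition state, on average: by that measure (under 40% early, over 60% late) it is central; where it lies on the way, in per cent of the stretch, is another measure.

B: Do the bonds change together or one after the other?

A: B2-C1 reaches half of its change at 52% of the stretch of the path in which the bonds change, and B2-C4 reaches half of its change at 55% of that stretch. The blind forecast that B2-C4 would change before B2-C1 along the path stays open: the calculation does not settle it.

B: How many stages does the path have?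

A: The forecast that the path would run in one stage holds: the path has a single stage.

B: What do B2-C1 and B2-C4 show on the way down?

A: At 99% of the stretch of the path in which the bonds change the electronic energy at B3LYP-D3(BJ)/def2-SVP in the gas phase is 18.0 kcal/mol above the minimum at the reactant end of the path, with B2-C1 at 1.58 Å (bond order 0.88), B2-C4 at 2.50 Å (0.10). At 99% of that stretch the path is not yet at its end: the energy there lies 9.0 kcal/mol above the minimum at the product end of the path. The step has a reaction energy in electronic energy between the minima at the two ends of the path at B3LYP-D3(BJ)/def2-SVP in the gas phase that comes to 9.0 kcal/mol.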